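Student: People quote "the barrier" of a reaction as if it were one number, so which number is it when a single saddle point can carry several?

Tutor: Let us take one step and work through it, drawn here with labels on the reacting atoms: `C/[CH:8]=[N+:4]1/CCC(=O)[N-:1]1.C[N:2]=[CH2:6]>>C[C@@H:8]1[N:4]2CCC(=O)[N:1]2[N:2](C)[CH2:6]1`. The left-hand molecule is built on a five-membered ring. In that ring N4 carries the formal positive charge and has a double bond to C8, and C8 bears a methyl group and one hydrogen. N1 carries the formal negative charge and is bonded to the carbonyl carbon. In the imine, N2 bears a methyl group and C6 is a methylene end. Reading across the arrow, C8-C6 forms and N1-N2 forms. C8-N4 drops to a single bond, and C6-N2 drops to a single bond. N1 and N4 stay bonded to each other, so the product holds two rings that share these two atoms.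

As drawn, from left to right, this step is a 1,3-dipolar cycloaddition of an azomethine imine to an imine. This way round is one of two ways in which these two partners could add; calculation alone does not settle which way such partners take in an experiment.

The transition state taken here has the endo shape: the methyl group on N2 points to the side of N4, the dipole's middle atom.

Three things are open now. How high is this saddle point? From where is its height counted? What becomes of that height when the energy is taken by other methods on the same structures?

The level is ωB97M-V/def2-TZVP//B3LYP-D3(BJ)/def2-SVP in the gas phase, the energies are given in electronic energy and a barrier is counted from the separated molecules, unless something else is named. The calculation gives a 24.8 kcal/mol barrier above the separated molecules, in electronic energy at ωB97M-V/def2-TZVP//B3LYP-D3(BJ)/def2-SVP in the gas phase.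

Now the starting point. The two molecules can also rest against each other at the reactant end of the path, and that minimum is a starting point of its own. The same saddle point then carries a 30.8 kcal/mol barrier above the complex of the two partners, in electronic energy at ωB97M-V/def2-TZVP//B3LYP-D3(BJ)/def2-SVP in the gas phase. The distance between the two zeros is a number worth stating in its own right. Counted from the complex of the two partners the barrier in electronic energy at B3LYP-D3(BJ)/def2-SVP in the gas phase is 8.3 kcal/mol higher than counted from the separated molecules. Keep basis-set superposition in mind: with a double-zeta basis, partners that sit close use each other's basis functions, so the complex and the saddle point both come out a few kcal/mol too low relative to the separated molecules.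

So much for the zero. Next comes the level of theory, where only the method behind the energy is swapped and the structures stay untouched. Keeping the structures of the saddle point and of the minima on both sides as B3LYP-D3(BJ)/def2-SVP gave them, the barrier in electronic energy above the separated molecules in the gas phase is 17.9 kcal/mol at B3LYP-D3(BJ)/def2-SVP, 23.5 kcal/mol at M06-2X/6-311+G(d,p), 20.5 kcal/mol at M06-2X/6-31G(d), 22.6 kcal/mol at ωB97X-D/6-311+G(d,p) and 24.8 kcal/mol at ωB97M-V/def2-TZVP.

Each of these can be set against the level that produced the geometries, and three such shifts are worth spelling out. Going from B3LYP-D3(BJ)/def2-SVP to M06-2X/6-311+G(d,p)//B3LYP-D3(BJ)/def2-SVP, in electronic energy in the gas phase, raises the barrier, counted from the separated molecules, by 5.6 kcal/mol. With the other basis set on that same functional, going from B3LYP-D3(BJ)/def2-SVP to M06-2X/6-31G(d)//B3LYP-D3(BJ)/def2-SVP, in electronic energy in the gas phase, raises the barrier, counted from the separated molecules, by 2.6 kcal/mol. With the remaining functional, going from B3LYP-D3(BJ)/def2-SVP to ωB97X-D/6-311+G(d,p)//B3LYP-D3(BJ)/def2-SVP, in electronic energy in the gas phase, raises the barrier, counted from the separated molecules, by 4.7 kcal/mol.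

Where does the step lead, once the saddle point is passed and the two new bonds stand? The step has a reaction energy of -4.4 kcal/mol between the minima at the two ends of the path, in electronic energy at ωB97M-V/def2-TZVP//B3LYP-D3(BJ)/def2-SVP in the gas phase. The same step carries a reaction energy of -1.0 kcal/mol between the minima at the two ends of the path, in electronic energy at B3LYP-D3(BJ)/def2-SVP in the gas phase.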